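What the forecaster could see was the drawn reaction, `[H]/N=[C:7](/[C:5]#[N:1])[O:4][CH:9]=O>>N=[C:7]=[C:5]=[NH:1].O=[C:9]=[O:4]`, the list of bonds that change, and the method by which the step would be treated. What it could not see was any number: no energy, no length, no bond order. The case is of interest as a record of how a reading from structure alone stands beside the calculation, item by item.

The structures themselves say this much. In `[H]/N=[C:7](/[C:5]#[N:1])[O:4][CH:9]=O` the carbon C7 bears an imine nitrogen, the cyano group made of C5 and N1, and the oxygen O4. O4 in turn carries the formyl carbon C9 with its hydrogen H9. On the product side the former H9 sits on N1 in `N=[C:7]=[C:5]=[NH:1]`, and C9 and O4 leave as `O=[C:9]=[O:4]`. N1-H9 forms, C9-H9 breaks and C7-O4 breaks. The six atoms H9, C9, O4, C7, C5 and N1 close a ring when the hydrogen reaches across.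

The forecaster pictured a cyclic fragmentation in which the hydrogen would travel to the nitrogen while the carbon-oxygen bond lengthened and gave way. It reasoned that the formyl carbon-hydrogen bond should be costly to break. It reasoned that the cyano nitrogen should be a poor place to receive a hydrogen, since its lone pair would have to bend out of line to reach H9. The forecaster judged that the cumulated product would have little to hold it down, so that the release of carbon dioxide should be the only driving force. The imine group on C7 was expected to help the developing cumulene only slightly. From these points the forecaster inferred its guess for the barrier.

On geometry, the forecaster argued that C7-O4 should be strongly stretched at the saddle point, since its electrons would be needed for the new double bond between C7 and C5. The hydrogen was expected to be roughly midway in its transfer, with N1-H9 still longer than a finished bond of its kind. The forecaster concluded that breaking and making would each be about midway, so that the transition state should lie in the central region of the path.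

The calculation can now be set beside this. As to the overall course, the path runs in one stage. The saddle point carries a single imaginary frequency of 982i cm-1, and the reacting atoms form the ring of six that the drawing suggests. The calculation gives lengths of 1.30 Å for N1-H9 and 1.34 Å for C9-H9 and 1.97 Å for C7-O4 at the transition state. For reference, the starting minimum has C9-H9 at 1.11 Å at the reactant end of the path and C7-O4 at 1.37 Å, and the transferred hydrogen ends with N1-H9 at 1.03 Å at the product end of the path.

How far each bond has changed needs a convention: bond orders are Wiberg bond orders in the IAO basis and charges are IAO charges, at B3LYP-D3(BJ)/def2-SVP. By that measure N1-H9 has made 51% of its change in bond order at the transition state, and C9-H9 has made 50% of its change in bond order. For the carbon-oxygen bond, C7-O4 has made 67% of its change in bond order. Over all three, on average the three forming and breaking bonds stand at 56% of their change in bond order, and the calculation gives a synchronicity of 0.90 at the transition state. The motion at the saddle point is a separate matter. In it, of the stretching of the three forming and breaking bonds in the imaginary mode, C9-H9 makes up 52%, and of the stretching of the three forming and breaking bonds in the imaginary mode, N1-H9 makes up 46%. By the same count, of the stretching of the three forming and breaking bonds in the imaginary mode, C7-O4 makes up 2%.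

The energies also need their convention: energies are given in electronic energy at ωB97M-V/def2-TZVP//B3LYP-D3(BJ)/def2-SVP in the gas phase, unless something else is named, and a barrier is counted from the minimum at the reactant end of the path. The calculation gives a barrier of 69.8 kcal/mol in electronic energy above the minimum at the reactant end of the path at ωB97M-V/def2-TZVP//B3LYP-D3(BJ)/def2-SVP in the gas phase. From one end of the path to the other it gives a reaction energy of 18.6 kcal/mol in electronic energy between the minima at the two ends of the path at ωB97M-V/def2-TZVP//B3LYP-D3(BJ)/def2-SVP in the gas phase.

The verdicts can then be taken in turn, beginning with the two lengths. For the bond to hydrogen, the blind forecast of 1.35 Å for N1-H9 at the transition state came out 0.05 Å too long, which counts as a hit. For the bond that releases carbon dioxide, the forecast of 1.95 Å for C7-O4 came out 0.02 Å too short, which counts as a hit. On the place of the saddle point along the path, the blind forecast that the transition state would be central holds: the saddle point is central. On the energy, the blind forecast of 42.0 kcal/mol for the barrier in electronic energy above the minimum at the reactant end of the path at ωB97M-V/def2-TZVP//B3LYP-D3(BJ)/def2-SVP in the gas phase came out 27.8 kcal/mol too low.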